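`C[N+:8]([C-:9](c1ccccc1F)[CH:2]=[CH2:6])=[CH2:7]>>C[N:8]1[C:9](c2ccccc2F)=[CH:2][CH2:6][CH2:7]1`

`C[N+:8]([C-:9](F)[CH:2]=[CH2:6])=[CH2:7]>>C[N:8]1[C:9](F)=[CH:2][CH2:6][CH2:7]1`

Each of the two reactions drawn here, read from left to right, is a 1,5-electrocyclisation of a C-vinyl azomethine ylide.

Both reactions share one frame of five atoms, the chain C7, N8, C9, C2, C6. In each molecule N8 carries a methyl group and a formal positive charge and is joined by a double bond to the methylene carbon C7. C9 carries the formal negative charge and is bonded to N8 and to a vinyl group, whose double bond is C2-C6. One bond forms, C7-C6, between the two ends of the chain, and a five-membered ring closes. No bond breaks: N8-C7 drops to a single bond, C2-C6 drops to a single bond, and C9-C2 rises to a double bond. The one group that is changed sits on C9. In the 2-fluorophenyl member it is a benzene ring bearing fluorine on the carbon next to the point of attachment; in the fluoro member it is a single fluorine atom bonded directly to C9. C9 is the middle atom of the chain, two bonds from C7 and two from C6, and is neither end of the new bond. Each product is a neutral ring of those five atoms, with the methyl group on N8 and the changed group on C9.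

A barrier means, for both members, the height above the reactant at its lowest located minimum; one set of geometries, from the gas phase, serves both media; the kind of energy and the level stay the same throughout: electronic energy, at B3LYP-D3(BJ)/def2-SVP; gaps of 1.0 kcal/mol or less are left uncalled.

The 2-fluorophenyl member comes to a barrier of 12.0 kcal/mol in the gas phase, the fluoro member to one of 10.3 kcal/mol; the gap is 1.7 kcal/mol, and the lower barrier is the fluoro member's.

In a conductor-like polarizable continuum model of acetonitrile one finds a barrier of 11.8 kcal/mol for the 2-fluorophenyl member and of 11.8 kcal/mol for the fluoro member, alike to the tenth and so too close to call.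

From the gas phase to the conductor-like model of acetonitrile the 2-fluorophenyl member's barrier moves by -0.2 kcal/mol and the fluoro member's by +1.5 kcal/mol; with its sign, as the fluoro member's barrier less the 2-fluorophenyl member's, the gap reads -1.7 kcal/mol and then 0.0 kcal/mol: a move of 1.7 kcal/mol.

Taking the counted pairs of the class together, 123 pairs of 79 reactions, the median size of a barrier's move is 0.3 kcal/mol, that of a gap's move 0.2 kcal/mol; 1.0 kcal/mol or less holds for eight of ten gaps; counted over the 61 pairs whose gap is called in the gas phase: the same order in the conductor-like model of acetonitrile in 44, the other order in none, too close to call in 17; the count holds this pair too.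

With a further pair of the class in view, what the gap is in the gas phase serves as the estimate in the conductor-like model of acetonitrile, and 1.0 kcal/mol is what eight of ten keep within; a single barrier moves further, though by less than twice as much: 0.3 kcal/mol in the median against 0.2 kcal/mol; what is counted is how the change of medium carries through a pair, not the error of the continuum model.

The gap of this pair moves by 1.7 kcal/mol, which lies beyond the 1.0 kcal/mol of eight in ten; the pair's order, called in the gas phase, comes too close to call in the conductor-like model of acetonitrile.

How often such an estimate holds was counted on some computed cases of the class; for further cases it may hold less often.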